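Look at this reaction with me: `c1(c(OC)c2N(Cc3ccccc3)C[CH:5][C:2](=O)c2cc1F)N1CCN(CC)CC1.[CH2:8]=[CH:7]C#N>>C(N1CCN(c2c(c3c([C:2](=O)[C@@H:5]([CH2:8][CH:7]C#N)CN3Cc3ccccc3)cc2F)OC)CC1)C`.

The forecaster pictured a fairly stabilised radical at C5, delocalised into the neighbouring carbonyl group. It judged that radical to be mildly electrophilic.

The step is an addition of a carbon radical to an alkene that carries an acceptor group.

What can you read off the drawing? In the substrate, C5 sits in a six-membered ring between C2, the ketone carbon, and a ring methylene. In the acrylonitrile, C7 bears the cyano group and C8 is the terminal methylene. C5-C8 is the new bond, and C8-C7 becomes a single bond.

What comes of the two partners meeting? The forecaster assumed an electron-poor alkene and expected a poor polar match with little charge-transfer help. The forecaster expected only a moderate release of energy because one stabilised radical would be traded for another. And the saddle point? The forecaster reasoned that it should come somewhat later than for a simple alkyl radical but early overall, with the forming bond long.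

How high should the step be? The forecaster reasoned that the entropy penalty of bringing the partners together would be largely paid before the barrier is counted. It assumed that some contacts between the partners must be given up to reach the attack geometry. The forecaster argued that thermal and entropic terms would add a small increment to an intrinsic electronic barrier.

Now to the calculation. Both energies and geometries rest on a neural network potential, OrbMol v2. One convention here: energies are gas-phase free energy (low modes treated after Grimme, 1 atm and 298 K), counted from the complex of both partners.

So how high is the step? The calculation returns a barrier of 10.8 kcal/mol. The blind guess of 13.0 kcal/mol for the barrier lies 2.2 kcal/mol over the calculated value. The energy balance of the step stands at a reaction energy that comes to -14.2 kcal/mol from one end of the path to the other. The barrier starts from one arrangement and conformer of the partners, and a lower one is not ruled out.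

Now the geometry. Begin with the alkene bond: the optimised structures have C8-C7 of length 1.33 Å at the reactant end of the path, C8-C7 at 1.36 Å at the saddle and C8-C7 at 1.49 Å at the product end of the path. What about the ring bond beside the ketone? Here you find C5-C2 at 1.43 Å at the path's start, C5-C2 at 1.46 Å in the transition structure and C5-C2 at 1.52 Å in the path's last minimum.

That leaves the new bond. The product has a C5-C8 length of 1.55 Å at the product end, and the saddle point shows C5-C8 of length 2.20 Å at the saddle. The guess of 2.25 Å for C5-C8 is 0.05 Å longer than the calculated value. The potential imitates ωB97M-V with def2-TZVPD.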